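In `CS[C:9](=[S:5])[O:7][CH2:1][CH2:2]c1ccc(C)cc1>>CS[C:9]([SH:5])=[O:7].Cc1ccc([CH:2]=[CH2:1])cc1`, H2-S5 forms. H2-C2 breaks. C1-O7 breaks. The step drawn here, read from left to right, is a Chugaev elimination.

The reactant, `CS[C:9](=[S:5])[O:7][CH2:1][CH2:2]c1ccc(C)cc1`, is one neutral molecule, a dithiocarbonate ester. Its central carbon, C9, carries three groups: S5 through a double bond, O7 through a single bond, and a methylthio group. O7 is bonded in turn to C1, a methylene carbon. C1 is joined to C2, a second methylene carbon, and C2 carries a para-methylphenyl ring, one ordinary hydrogen and H2.

Six atoms take part in the bond changes: S5, C9, O7, C1, C2 and H2. As drawn they form an open chain, and five bonds link S5 to H2 along it. At the saddle point these six reacting atoms form a ring of six atoms. S5 bears no hydrogen in the reactant, and O7 has two single bonds, one to C9 and one to C1. The methylthio group on C9 carries no bond that changes. The same is true of the methyl group on the aromatic ring, and of the two hydrogens on C1.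

Two neutral molecules stand on the right of the arrow. In `CS[C:9](=[O:7])[SH:5]`, S5 bears the former H2, O7-C9 rises to a double bond, and C9-S5 drops to a single bond. In `[CH2:1]=[CH:2]c1ccc(C)cc1`, C2-C1 rises to a double bond, C1 is a terminal methylene carbon, and C2 bears the aromatic ring and one hydrogen.

B3LYP-D3(BJ)/def2-SVP, gas phase, for energies, geometries and harmonic frequencies alike; in this class one molecule passes through the saddle point, and both barriers count from the reactant at its lowest located minimum. Vibrations keep half a quantum each even at absolute zero: the zero-point energy; its change on the way to the saddle point goes into the barrier. The barrier goes from 38.0 kcal/mol in electronic energy to 33.2 kcal/mol with zero-point energy: by -4.8 kcal/mol. 109 reactions counted for the class: a median correction of -4.5 kcal/mol, four in five between -5.2 kcal/mol and -3.6 kcal/mol. Among these reactions a correction of -4.5 kcal/mol brought the electronic barrier to the one with zero-point energy, within a margin of 0.9 kcal/mol, in at least four cases in five. 38.0 kcal/mol less 4.5 kcal/mol leaves 33.5 kcal/mol; computed: 33.2 kcal/mol; the gap, 0.3 kcal/mol, lies inside the margin.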